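Notes on one step, for later. The forecaster could see the structures, the bonds that change, the level, the medium and the question asked, and it could see no number of the calculation. Everything it said came from this drawing: `[CH:8]#[CH:1].c1ccc2c(c1)O[B:4]([Cl:5])O2>>c1ccc2c(c1)O[B:4](/[CH:8]=[CH:1]\[Cl:5])O2`.

As drawn, from left to right, this step is a haloboration of an alkyne, boron and the halogen adding to one side over four centres.

Partner A is `[CH:8]#[CH:1]`, which bears C1 and C8, and partner B is `[Cl:5][B:4]1Oc2ccccc2O1`, which bears B4 and Cl5.

Reading the drawing first. Partner A is two carbons joined by a triple bond, with only hydrogen on them. In partner B the boron bears chlorine and two oxygens, and those oxygens tie it into a ring fused to a benzene ring. In the product C8-B4 and C1-Cl5 are new bonds, B4-Cl5 is lost, and C8-C1 is drawn as a double bond. Two bonds form and one breaks, with boron on C8 and chlorine on C1, both on the same side of the new double bond.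

Now the forecast. The forecaster reasoned that boron would act as the electrophile, its empty p orbital taking density from the triple bond while chlorine would migrate to the other carbon. It argued that the two ring oxygens would donate lone pairs into boron and damp its Lewis acidity, which would raise the barrier. The forecaster thought that bare acetylene would offer nothing to stabilise positive charge developing on C1. A four-centred arrangement should also pay an orbital-overlap penalty. The forecaster concluded that these costs would give a barrier that was still accessible from the weak complex. For the geometry, the forecaster expected B4-Cl5 to be stretched beyond its normal length and still unbroken at the transition state, and C1-Cl5 should still be long there. The forecaster expected a clearly exothermic step with a single transition state, and it reasoned that this transition state would sit near the middle of the path.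

Now to the computed path. In the calculation the path runs in one stage, and the saddle point has a single imaginary frequency of 367i cm-1.

Start with the bond that breaks. The optimised structures have B4-Cl5 measuring 1.75 Å at the reactant end of the path and B4-Cl5 measuring 1.96 Å at the transition state. The forecast of 2.05 Å for B4-Cl5 came out 0.09 Å too long, which counts as a hit.

Next, the contact between chlorine and the carbon that receives it, which shows C1-Cl5 measuring 2.38 Å. The forecast of 2.35 Å for C1-Cl5 came out 0.03 Å too short, which counts as a hit. The far end of that bond's path has C1-Cl5 measuring 1.73 Å at the product end of the path.

The other new bond shows C8-B4 measuring 1.71 Å at the transition state and C8-B4 measuring 1.54 Å at the product end of the path.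

How far has each bond come at the saddle point? The convention for this part: charges are IAO charges and bond orders are Wiberg bond orders in the IAO basis, at B3LYP-D3(BJ)/def2-SVP. The transition state carries a bond order of 0.64 for C8-B4 at the transition state, a bond order of 0.34 for C1-Cl5 and a bond order of 0.75 for B4-Cl5. The carbon-carbon bond comes in with a bond order of 2.23 for C8-C1. In terms of progress, C8-B4 has made 62% of its change in bond order, C1-Cl5 has made 32% of its change in bond order, and B4-Cl5 has made 37% of its change in bond order. At the transition state, C1-Cl5 is less advanced than C8-B4, and C8-B4 is further along than B4-Cl5 at the transition state. The three forming and breaking bonds have made 44% of their change in bond order on average at the transition state, with a synchronicity of 0.79 at the transition state. The blind forecast that the transition state would be central holds: the transition state is central.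

The motion across the saddle point is worth a note too: of the stretching of the three forming and breaking bonds in the imaginary mode, C1-Cl5 makes up 64%.

Energies last. Barriers are counted from the complex of the two partners; unless something else is named they are given in electronic energy, in the gas phase, at ωB97M-V/def2-TZVP//B3LYP-D3(BJ)/def2-SVP. For the whole step the calculation has a reaction energy in electronic energy between the minima at the two ends of the path at ωB97M-V/def2-TZVP//B3LYP-D3(BJ)/def2-SVP in the gas phase that comes to -16.6 kcal/mol.

On the cost of reaching the saddle-point geometry, the electronic distortion energy of partner A at B3LYP-D3(BJ)/def2-SVP in the gas phase, 16.3 kcal/mol, is smaller than that of partner B, 31.2 kcal/mol. Against that stands an electronic interaction energy of -21.2 kcal/mol between the two distorted partners at the transition state at B3LYP-D3(BJ)/def2-SVP in the gas phase.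

Two barriers remain to write down. The first is a 26.2 kcal/mol barrier in electronic energy above the separated molecules at B3LYP-D3(BJ)/def2-SVP in the gas phase. The second is a 36.1 kcal/mol barrier in electronic energy above the complex of the two partners at ωB97M-V/def2-TZVP//B3LYP-D3(BJ)/def2-SVP in the gas phase. The blind forecast of 25.0 kcal/mol for the barrier in electronic energy above the complex of the two partners at ωB97M-V/def2-TZVP//B3LYP-D3(BJ)/def2-SVP in the gas phase came out 11.1 kcal/mol too low.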